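Let's begin at the reactant end of the path, with two separate molecules on the board. One is `C[N-][N+]#CC(F)(F)F`, the other is `C=NCC(=O)OC`, and the step that joins them, with the reacting atoms labelled, is this: `C[N-:1][N+:4]#[C:3]C(F)(F)F.COC(=O)C[N:2]=[CH2:5]>>COC(=O)C[N:2]1[C:3](C(F)(F)F)=[N:4][N:1](C)[CH2:5]1`. The step drawn here, read from left to right, is a 1,3-dipolar cycloaddition of a nitrile imine to an imine.

Read the labels with me. In the one partner you have a chain of three atoms, N1, N4 and C3. N1 carries the methyl group and a formal negative charge, N4 carries a formal positive charge, and C3 carries the trifluoromethyl group. In the other partner, N2 holds the arm with the ester group, and it is doubly bonded to C5, a methylene end. Now look across the arrow. Two bonds form: C3-N2 and N1-C5. You can count the new ring in the drawn product yourself: N1, N4, C3, N2 and C5, five atoms. C3-N4 is drawn triple on the left and double on the right, and N2-C5 drops to a single bond. The trifluoromethyl group stays on C3, the methyl group stays on N1, and the arm with the ester group stays on N2.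

You need two conventions for the walk along the path. Unless something else is named, barriers are counted from the complex of the two partners and given in electronic energy, in the gas phase, at B3LYP-D3(BJ)/def2-SVP. Also, the bond orders are of Wiberg's kind, in the IAO basis.

Now the questions. Where does the transition state lie? The transition state is reached at 13% of the stretch of the path in which the bonds change. How far have the two forming bonds come there? The two forming bonds have made 15% of their change in bond order at the transition state, on average: by that measure (under 40% early, over 60% late) it is early; where it lies on the way, in per cent of the stretch, is another measure. How high is the climb to it? The calculation gives a 3.2 kcal/mol barrier in electronic energy above the complex of the two partners at B3LYP-D3(BJ)/def2-SVP in the gas phase. Beside that figure stands a 5.8 kcal/mol barrier in electronic energy above the complex of the two partners at ωB97M-V/def2-TZVP//B3LYP-D3(BJ)/def2-SVP in the gas phase.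

Now put your finger on C3-N2 and N1-C5: once 13% of the stretch of the path in which the bonds change lies behind, the electronic energy at B3LYP-D3(BJ)/def2-SVP in the gas phase has come to 3.2 kcal/mol above the complex of the two partners; C3-N2 measures 2.11 Å (bond order 0.26), N1-C5 measures 2.87 Å (0.07).

Do these two bonds change together or one after the other? Along the path C3-N2 changes before N1-C5. C3-N2 is half changed at 23% of the stretch of the path in which the bonds change, and N1-C5 is half changed at 71% of that stretch. The path runs in two stages through a single transition state, with no minimum between them.

Go on along the path and read C3-N2 and N1-C5 again: once 99% of the stretch of the path in which the bonds change lies behind, the electronic energy at B3LYP-D3(BJ)/def2-SVP in the gas phase has come to 50.7 kcal/mol below the complex of the two partners; C3-N2 measures 1.43 Å (bond order 1.02), N1-C5 measures 1.49 Å (0.95). The path goes on beyond the point at 99% of that stretch: the energy there is still 10.0 kcal/mol above the minimum at the product end of the path. For the step as drawn you get a reaction energy that comes to -60.7 kcal/mol in electronic energy between the minima at the two ends of the path at B3LYP-D3(BJ)/def2-SVP in the gas phase.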